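In `COC(=O)[c:3]1o[cH:9][cH:1][cH:4]1.C[N:5]=[O:6]>>COC(=O)[C@@:3]12O[C@@H:9]([CH:1]=[CH:4]1)[O:6][N:5]2C`, which bonds have to be made and broken between C3, C4, C1, C9, N5 and O6? As drawn, from left to right, this step is a hetero-Diels-Alder reaction of a diene with a heterodienophile.

C3-N5 forms, and C9-O6 forms. These are the two new bonds, and no bond breaks as drawn. The other four bonds change their order. C3-C4 drops to a single bond, and C1-C9 drops to a single bond. C4-C1 rises to a double bond. N5-O6 drops to a single bond.

What are the two molecules? The first is a furan that carries a methyl ester group, `COC(=O)[c:3]1[cH:4][cH:1][cH:9]o1`, with a ring of four carbons and one oxygen. C3 and C9 are the two ring carbons joined to that oxygen, and the diene runs from C3 through C4 and C1 to C9. The second is nitrosomethane, `C[N:5]=[O:6]`, whose nitrogen N5 is double-bonded to O6 and carries a methyl group.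

What sits at the reacting atoms? C3 carries the methyl ester group, and C9 carries a hydrogen. C4 and C1 each carry a hydrogen as well. N5 has its methyl group, and O6 has no further substituent. The nitrogen end of the heterodienophile meets the ester-bearing carbon, and its oxygen end meets the hydrogen-bearing carbon.

What shape does the transition state have? There the reacting atoms form a ring of six atoms, and the shape is endo.

What is new in the product, `COC(=O)[C@@:3]12[CH:4]=[CH:1][C@@H:9]([O:6][N:5]1C)O2`? It is a bridged bicycle. The furan oxygen now bridges C3 and C9, and these two carbons are also linked through N5 and O6.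

The geometries come from B3LYP-D3(BJ)/def2-SVP; the barriers, electronic energies in the gas phase, count from the separated molecules. From B3LYP-D3(BJ)/def2-SVP to B3LYP-D3(BJ)/def2-TZVP this step's barrier goes from 16.8 kcal/mol to 20.9 kcal/mol: by +4.1 kcal/mol. In its class, 638 steps computed alike, the same change comes to +3.9 kcal/mol in the median and to between +3.0 kcal/mol and +4.9 kcal/mol in eight of ten: this step lies inside that span. A next step of this class computed alike: its barrier at B3LYP-D3(BJ)/def2-SVP plus the class's median, give or take 1.0 kcal/mol, is what to expect at B3LYP-D3(BJ)/def2-TZVP: it held in eight of ten or more of these steps. Tried on this step: 20.7 kcal/mol expected, 20.9 kcal/mol found at B3LYP-D3(BJ)/def2-TZVP: off by 0.2 kcal/mol, inside the allowance.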